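Question: which bonds does each of the two rival cycloadditions of `C[C:7]1=[CH:4]C[CH:1]=[CH:2]1` with `N#C[C:5]#[CH:6]` make, and which of them has what barrier?

The answer begins with the structures as drawn. The ring partner `C[C:7]1=[CH:4]C[CH:1]=[CH:2]1` is a ring of five carbon atoms with two conjugated double bonds. Its methyl group sits on C7, an inner atom of the conjugated chain. C7 is joined directly to the chain end C4, and through C2 to the other chain end, C1. A methylene group links C4 and C1 and closes the ring. The alkyne partner `[CH:6]#[C:5]C#N` carries a cyano group on C5, while C6 bears only a hydrogen atom.

The fork lies in which chain end meets which alkyne carbon. On path 2, written `C[C:7]1=[CH:4]C[CH:1]=[CH:2]1.N#C[C:5]#[CH:6]>>C[C:7]1=[CH:2][C@@H:1]2C[C@H:4]1[C:5](C#N)=[CH:6]2`, the bonds C4-C5 and C1-C6 form, and the product is `C[C:7]1=[CH:2][C@H:1]2[CH:6]=[C:5](C#N)[C@@H:4]1C2`, with the cyano-bearing C5 bonded to C4, the neighbour of the methyl-bearing C7. On path 1, written `C[C:7]1=[CH:4]C[CH:1]=[CH:2]1.N#C[C:5]#[CH:6]>>C[C:7]1=[CH:2][C@H:1]2C[C@@H:4]1[CH:6]=[C:5]2C#N`, the bonds C4-C6 and C1-C5 form, and the product is `C[C:7]1=[CH:2][C@H:1]2C[C@@H:4]1[CH:6]=[C:5]2C#N`, with the cyano-bearing C5 bonded to C1. The rest of the reorganisation can be read from the drawings and applies to each path alike: C7-C2 rises to a double bond, C4-C7 and C2-C1 each drop to a single bond, and the triple bond between C5 and C6 becomes a double bond. In each path the reacting atoms form a ring of six atoms at the transition state.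

From the structures alone, the forecaster reasoned that the methyl group on C7 would push electron density into the conjugated chain. It thought that this would give C4 the largest frontier coefficient of the two chain ends. The forecaster argued that the cyano group would leave C6 as the larger accepting site of the alkyne. Joining C4 with C6 and C1 with C5 should then pair large with large and small with small. The forecaster expected that path 1 would have the lower barrier.

For what follows, energies are given in electronic energy at ωB97M-V/def2-TZVP//B3LYP-D3(BJ)/def2-SVP in the gas phase, unless something else is named, and a barrier is counted from the separated molecules. On the question of the barriers, the blind forecast that path 1 would have the lower barrier does not hold: the barrier in electronic energy above the separated molecules at ωB97M-V/def2-TZVP//B3LYP-D3(BJ)/def2-SVP in the gas phase on path 2, 15.7 kcal/mol, and that on path 1, 15.7 kcal/mol, are about the same. Put as a gap, the barrier in electronic energy above the separated molecules at ωB97M-V/def2-TZVP//B3LYP-D3(BJ)/def2-SVP in the gas phase of path 1 and that of path 2 lie 0.0 kcal/mol apart, which counts as about the same. The geometry's own level was asked the same thing, and there the barrier in electronic energy above the separated molecules at B3LYP-D3(BJ)/def2-SVP in the gas phase on path 2, 10.1 kcal/mol, and that on path 1, 9.5 kcal/mol, are about the same. On the product side, the reaction energy in electronic energy between the separate, relaxed molecules of the two sides at ωB97M-V/def2-TZVP//B3LYP-D3(BJ)/def2-SVP in the gas phase on path 2, -41.4 kcal/mol, and that on path 1, -41.3 kcal/mol, are about the same.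

What remains is how the two transition states are built. As a convention, bond orders are Wiberg bond orders in the IAO basis, at B3LYP-D3(BJ)/def2-SVP. On where the saddle points lie along the way, the transition state is early in both paths. On path 2, C4-C5 has made 22% of its change in bond order at the transition state of path 2, and C1-C6 has made 40% of its change in bond order. Within that pair, C1-C6 is further along than C4-C5 at the transition state of path 2. On path 1, C4-C6 has made 42% of its change in bond order at the transition state of path 1, and C1-C5 has made 19% of its change in bond order. Within this pair, C4-C6 is further along than C1-C5 at the transition state of path 1. In each path the bond named there is the one made by C6, the alkyne carbon that bears the hydrogen atom. Averaged over the forming bonds, the mean share of their change in bond order that the two forming bonds have made at the transition state of path 2, 31%, and that at the transition state of path 1, 31%, are about the same. As to how evenly the bond changes are shared out, the synchronicity at the transition state of path 1, 0.62, is smaller than that at the transition state of path 2, 0.72. As the verdict on the fork, path 1 and path 2 lie too close to name a winner.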